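`[OH+]=C([CH:9]=[CH2:7])/[C:8](F)=[CH:4]/c1ccccc1`

Three of the bonds at issue are C7-C4, C7-C9 and C8-C4, in the reaction `[OH+]=C([CH:9]=[CH2:7])/[C:8](F)=[CH:4]/c1ccccc1>>OC1=[C:8](F)[C@H:4](c2ccccc2)[CH2:7][CH+:9]1`. The step drawn here, read from left to right, is a Nazarov cyclisation. The reactant is an open-chain cation with a backbone of five carbons: C7, C9, a central carbon that carries no label, C8 and C4. The central carbon is doubly bonded to an oxygen atom, and this oxygen bears one hydrogen and the formal positive charge. Two arms leave the central carbon. On one side stands C9, a carbon with one hydrogen, double-bonded to the terminal methylene carbon C7. On the other side stands C8, which bears a fluorine atom and is double-bonded to C4. C4 bears one hydrogen and an unsubstituted phenyl ring, and across C8-C4 this phenyl ring is drawn trans to the central carbon. The two ends of the backbone are therefore the methylene carbon C7 and the phenyl-bearing carbon C4, and the fluorine atom stands on the carbon adjacent to C4. Apart from the phenyl ring, the reactant contains no ring. In the step, C7-C4 forms between the two ends of the backbone. C7-C9 drops to a single bond, and C8-C4 drops to a single bond. The new bond closes a five-membered carbocycle. This ring holds a new double bond between the central carbon and the fluorine-bearing C8, a neutral hydroxy group on the central carbon, and the formal positive charge on C9. C4 is now a stereocentre with the configuration as drawn. Counted from the reactant at its lowest located minimum: electronic energies, gas phase, geometries from B3LYP-D3(BJ)/def2-SVP throughout. This step's barrier reads 26.2 kcal/mol at B3LYP-D3(BJ)/def2-SVP and 25.9 kcal/mol at B3LYP-D3(BJ)/def2-TZVP, a move by -0.3 kcal/mol. Of its class 130 steps are computed alike: for them that move has a median of -0.4 kcal/mol, and eight of ten lie between -1.5 kcal/mol and +0.2 kcal/mol: this step lies inside that span. The class's median move, -0.4 kcal/mol, is small: what counts on a next step of this class computed alike is the allowance: the barrier at B3LYP-D3(BJ)/def2-SVP with the median added came within 1.1 kcal/mol of the barrier at B3LYP-D3(BJ)/def2-TZVP in eight of ten or more of these steps. On this step itself 26.2 kcal/mol with the median added gives 25.8 kcal/mol, 0.1 kcal/mol from the 25.9 kcal/mol at B3LYP-D3(BJ)/def2-TZVP: within that allowance; without the median added the miss is 0.3 kcal/mol; this step is itself among the 130 steps counted.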